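Seeing `C/[N:4]=[CH:6]/[CH:1]=[C:3]=N` drawn beside `C[N:4]1[CH:1]2[C:3](=N)[CH:6]21`, the forecaster thought of what the change would cost. In the drawn structures N4, C6, C1 and C3 stand in a row, with a methyl group on N4 and an imine nitrogen at the end of C3. The product `C[N:4]1[CH:1]2[C:3](=N)[CH:6]12` has two three-membered rings that share one edge. Two bonds form, C6-C3 and C1-N4, and none breaks.

How high would the climb be? The forecaster reasoned that the open chain would give up its delocalised double bonds and would be squeezed into two small fused rings. It thought that the nitrogen atoms and the cumulated end of the chain would ease this cost only slightly, so a very large barrier was expected.

Where on the way would the saddle point lie? The forecaster judged the product to be much higher in energy than the chain. It inferred that the transition state should look like the cage, with both new bonds expected to be near their final lengths.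

How long would each new bond be there? The forecaster argued that N4 could start bonding to C1 easily through its lone pair and, mistakenly, through its methyl group, which takes no direct part in that bond. It therefore guessed that the contact of C1 with N4 would be the tighter of the two and that the contact of C6 with C3 would be somewhat looser.

Now to the calculation, and to the conventions it needs: unless something else is named, an energy here is an electronic energy at ωB97M-V/def2-TZVP on geometries from B3LYP-D3(BJ)/def2-SVP in the gas phase, and a barrier is counted from the minimum at the reactant end of the path. For the climb from the chain it returns a 78.7 kcal/mol barrier in electronic energy above the minimum at the reactant end of the path at ωB97M-V/def2-TZVP//B3LYP-D3(BJ)/def2-SVP in the gas phase. Set against that value, the blind forecast of 58.0 kcal/mol for the barrier in electronic energy above the minimum at the reactant end of the path at ωB97M-V/def2-TZVP//B3LYP-D3(BJ)/def2-SVP in the gas phase came out 20.7 kcal/mol too low.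

The cage at the other end of the path has its own energy, and the computed result is a reaction energy in electronic energy between the minima at the two ends of the path at ωB97M-V/def2-TZVP//B3LYP-D3(BJ)/def2-SVP in the gas phase that comes to 48.0 kcal/mol. On the form of the path, the path has a single stage.

Next comes the geometry of the carbon-carbon contact. The optimised saddle point has C6-C3 measuring 1.55 Å at the transition state, and the same path shows C6-C3 measuring 1.45 Å at the product end of the path. The blind forecast of 2.05 Å for C6-C3 at the transition state came out 0.50 Å too long.

The carbon-nitrogen contact is the other one to look at. The same structure shows C1-N4 measuring 2.07 Å, against C1-N4 measuring 1.47 Å at the product end of the path. For this distance, the blind forecast of 1.85 Å for C1-N4 at the transition state came out 0.22 Å too short.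

The vibration that carries the molecule across the saddle point has a single imaginary frequency of 375i cm-1. Within it, of the stretching of the two forming bonds in the imaginary mode, C1-N4 makes up 79%.

What remains is the position of the saddle point, which is read from bond orders; charges are IAO charges and bond orders are Wiberg bond orders in the IAO basis, at B3LYP-D3(BJ)/def2-SVP. By this count C6-C3 stands at 77% of its change in bond order at the transition state, and C1-N4 stands at 53% of its change in bond order. Over the pair, on average the two forming bonds stand at 65% of their change in bond order. As to where that places the structure, the blind forecast that the transition state would be late holds: the saddle point is late.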